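I begin at the reactant end of the path. The step as drawn is `C[CH2:4][C:1]1([N+:5](=[O:2])[O-:8])CCCCC1>>C[CH:4]=[C:1]1CCCCC1.[N:5](=[O:2])[OH:8]`. I read the left side first. C1 is a ring carbon with no hydrogen on it. It carries N5 of the nitro group and C4 of the ethyl group. The ring has six carbons. N5 bears the positive formal charge, O8 bears the negative one, and O2 is joined to N5 by a double bond. C4 holds H4, a second hydrogen and the methyl group.

Now the right side. The former H4 stands on O8. N5 and O8 are still joined, and O2 is still on N5. C4 and C1 are joined by a double bond. The ring is still there. H4 has to travel from C4 to O8.

I write down the changes. H4-C4 breaks. C1-N5 breaks. H4-O8 forms. C4-C1 rises to a double bond. As drawn, from left to right, this step is a five-centre loss of nitrous acid from a nitroalkane.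

Three bonds are mine to watch, and the drawing takes me no further. I need the path now. I fix the terms. The bond orders are of Wiberg's kind, in the IAO basis. The setting, unless another is named: electronic energy, B3LYP-D3(BJ)/def2-SVP, the gas phase, with a barrier measured from the minimum at the reactant end of the path.

The labels to read are H4-O8, H4-C4 and C1-N5. 51% of the way along the stretch of the path in which the bonds change, the electronic energy at B3LYP-D3(BJ)/def2-SVP in the gas phase lies 31.1 kcal/mol above the minimum at the reactant end of the path; H4-O8 measures 1.82 Å (bond order 0.07), H4-C4 measures 1.11 Å (0.83), C1-N5 measures 2.20 Å (0.42).

Do H4-C4 and H4-O8 change together or one after the other? Along the path H4-C4 and H4-O8 change together. Where along the stretch does C1-N5 reach the middle of its change? C1-N5 reaches half of its change at 52% of the stretch of the path in which the bonds change.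

Where does the transition state lie? The transition state lies at 82% of that stretch. How high is the climb? The calculation gives it as a barrier that comes to 41.7 kcal/mol in electronic energy above the minimum at the reactant end of the path at B3LYP-D3(BJ)/def2-SVP in the gas phase. Beside it I set a barrier that comes to 45.3 kcal/mol in electronic energy above the minimum at the reactant end of the path at ωB97M-V/def2-TZVP//B3LYP-D3(BJ)/def2-SVP in the gas phase.

Is this transition state early or late? Early or late is judged here by the bond orders: on average the three forming and breaking bonds have come 61% of their way at the transition state (early under 40%, late over 60%), which makes it late; the place on the way, in per cent of the stretch, is a second measure. Which stands further along there, C1-N5 or H4-O8? C1-N5 is further along than H4-O8 at the transition state. And C1-N5 against H4-C4? At the transition state, H4-C4 is less advanced than C1-N5.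

I read H4-O8, H4-C4 and C1-N5 once more. 99% of the way along the stretch of the path in which the bonds change, the electronic energy at B3LYP-D3(BJ)/def2-SVP in the gas phase lies 31.8 kcal/mol above the minimum at the reactant end of the path; H4-O8 measures 1.00 Å (bond order 0.73), H4-C4 measures 1.77 Å (0.10), C1-N5 measures 2.47 Å (0.04). From the point at 99% of that stretch the energy has 13.1 kcal/mol yet to fall to the minimum at the product end of the path. The step has a reaction energy that comes to 18.7 kcal/mol in electronic energy between the minima at the two ends of the path at B3LYP-D3(BJ)/def2-SVP in the gas phase.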